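Which bonds change in the step `C[Si](C)(C)C[C-:1]([CH:6]=[CH2:2])[N+:8](C)=[CH2:4]>>C[Si](C)(C)C[C:1]1=[CH:6][CH2:2][CH2:4][N:8]1C`, and how high is its barrier?

None of the bonds has to be broken outright, and the one to be made is C4-C2. N8-C4 drops to a single bond, C6-C2 drops to a single bond, and C1-C6 rises to a double bond.

The step drawn here, read from left to right, is a 1,5-electrocyclisation of a C-vinyl azomethine ylide.

The reactant is an open chain in which the reacting atoms run C2, C6, C1, N8, C4. C2 is a methylene end, joined by its double bond to C6, which bears one hydrogen. C6 and C2 make up the vinyl group on C1. C1 is the carbon between that vinyl group and the nitrogen; it carries the formal negative charge and, as its third substituent, a trimethylsilylmethyl group, a methylene linked to a silicon atom that bears three methyl groups. N8 carries the formal positive charge, a methyl group, and the double bond to C4, the other methylene end. The two ends of the chain, C2 and C4, each bear two hydrogens and no other substituent. The silicon-bearing group on C1 and the methyl group on N8 are substituents on the chain, and none of their own bonds changes in this step.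

The product is a neutral five-membered ring of N8, C4, C2, C6 and C1, closed by the new bond C4-C2. Its one double bond is C1-C6; C1 keeps the trimethylsilylmethyl group, N8 keeps its methyl group and now bears no formal charge, and C2 and C4 are ring methylene carbons.

Both barriers are electronic energies in the gas phase, counted from the reactant at its lowest located minimum, on geometries from B3LYP-D3(BJ)/def2-SVP.

At M06-2X/def2-TZVP this step's barrier is 13.1 kcal/mol, at ωB97M-V/def2-TZVP 10.4 kcal/mol: a move by -2.7 kcal/mol.

The class's own record, 93 steps computed alike: a median move of -1.6 kcal/mol, eight of ten from -2.4 kcal/mol to -1.4 kcal/mol: this step lies under the lower end of that span.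

In eight of ten or more of these steps the class's median, added to the barrier at M06-2X/def2-TZVP, gave the barrier at ωB97M-V/def2-TZVP to within 0.8 kcal/mol: on a next step of the class computed alike allow for that much.

For this step the sum is 11.5 kcal/mol and the barrier at ωB97M-V/def2-TZVP 10.4 kcal/mol: 1.1 kcal/mol apart, outside the allowance; taken as it is, the barrier at M06-2X/def2-TZVP misses that at ωB97M-V/def2-TZVP by 2.7 kcal/mol; this step is itself among the 93 steps counted.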